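On seeing the structures, the forecaster thought of an acetyl group sliding from one end of a three-carbon frame to the other. The reactant is `CC(=O)C(=O)/C=C(\C)N` and the product is `CC(=O)C(C)(N)C=C=O`; with labels on the reacting atoms the step reads `C[C:5](=O)[C:1](=[O:3])/[CH:6]=[C:2](\C)N>>C[C:5](=O)[C:2](C)(N)[CH:6]=[C:1]=[O:3]`. The acetyl carbon is C5. It is bonded to the carbonyl carbon C1 in the reactant and to C2 in the product, where C2 also bears a methyl group and an amino group. C6 lies between C1 and C2. The C5-C2 bond forms and the C1-C5 bond breaks. The reacting atoms C1, C6, C2 and C5 form a ring of four atoms at the transition state.

How high a barrier would such a shift demand? The forecaster reasoned that a carbon group migrating through so tight a ring would be orbitally awkward, so that the barrier should be high. It thought that the acetyl carbonyl might assist the migration. The forecaster argued that the amino group on C2 would push density toward the carbonyl at C1, and that this would loosen the bond to the migrating carbon. Against this, the forecaster judged that the product would give up the extended conjugation of the reactant, so the step should cost energy. The forecaster concluded that a step of that kind should have a late transition state. It reasoned that the cost of making C2 tetrahedral would have to be paid before the saddle is reached.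

What would that imply for the geometry? The forecaster pictured the migrating carbon bridging the two ends of the frame with two partial bonds of comparable length. The forecaster inferred that the forming bond should be the shorter of the two, and it expected the breaking bond to be already quite stretched.

A sceptic asks for the lengths before anything else, and for reference points to set them against. What does each bond look like when intact? The optimised structures have C1-C5 measuring 1.55 Å at the reactant end of the path and C5-C2 measuring 1.56 Å at the product end of the path. Where does the migrating carbon stand at the saddle point with respect to its new partner? The calculation finds C5-C2 measuring 1.90 Å at the transition state. The forecast of 2.00 Å for C5-C2 is 0.10 Å longer than the calculated value and counts as a hit. And the old partner? The same structure shows C1-C5 measuring 1.85 Å. For this bond, the forecast of 2.15 Å for C1-C5 is 0.30 Å longer than the calculated value.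

Is this stationary point really a saddle, and does its motion involve the two bonds in question? It has a single imaginary frequency of 855i cm-1. Within that mode, of the stretching of the two forming and breaking bonds in the imaginary mode, C5-C2 makes up 56%, and of the stretching of the two forming and breaking bonds in the imaginary mode, C1-C5 makes up 44%.

Lengths alone do not say how much bonding remains, and a second measure has to be defined before it is used: by bond order is meant the Wiberg bond order in the IAO basis, by charge the IAO charge, at B3LYP-D3(BJ)/def2-SVP. By that measure the saddle point carries a C5-C2 bond order of 0.47 at the transition state and a C1-C5 bond order of 0.45. How far is that along each bond's own change? C5-C2 has covered 51% of the way to its product bond order, and C1-C5 has covered 50% of the way to its product bond order. The frame has to be asked about too: it shows a C1-C6 bond order of 1.19 and a C2-C6 bond order of 1.11. As to where the saddle point lies between the two ends, the blind forecast that the transition state would be late does not hold: the saddle point is central.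

What remains is energy, and an energy means nothing until its convention is fixed: what follows is electronic energy at ωB97M-V/def2-TZVP on geometries from B3LYP-D3(BJ)/def2-SVP in the gas phase wherever nothing else is named, with each barrier counted from the minimum at the reactant end of the path. What separates the two minima? The computed path ends with a reaction energy of 9.7 kcal/mol in electronic energy between the minima at the two ends of the path at ωB97M-V/def2-TZVP//B3LYP-D3(BJ)/def2-SVP in the gas phase. How high is the climb to the four-membered ring? The result is a barrier in electronic energy above the minimum at the reactant end of the path at ωB97M-V/def2-TZVP//B3LYP-D3(BJ)/def2-SVP in the gas phase that comes to 78.0 kcal/mol. On that height, the blind forecast of 48.0 kcal/mol for the barrier in electronic energy above the minimum at the reactant end of the path at ωB97M-V/def2-TZVP//B3LYP-D3(BJ)/def2-SVP in the gas phase lies 30.0 kcal/mol under the calculated value.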